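On the left of the arrow in `CN(C)[C:8]([O:4][CH2:2][C:1](c1ccccc1)=[CH2:3])=[S:9]>>CN(C)[C:8](=[O:4])[S:9][CH2:3][C:1](c1ccccc1)=[CH2:2]`, C8 carries a dimethylamino group, a double bond to S9 and a single bond to O4. O4 is joined to the methylene carbon C2, and C2 to C1, which bears the phenyl ring and a double bond to the methylene end C3. S9 and C3 stand at the two ends of this chain of atoms, and the right side of the arrow links them: S9-C3 forms and O4-C2 breaks. In the product, C8-O4 rises to a double bond and S9-C8 drops to a single bond, while C2-C1 rises to a double bond and C1-C3 drops to a single bond. The phenyl ring stays on C1 and the dimethylamino group stays on C8. The step drawn here, read from left to right, is a concerted [3,3] rearrangement of an O-allylic thiono compound to the S-allylic thiolo compound. The saddle point of this rearrangement has the reacting atoms in a ring of six atoms, with a chair shape. The saddle point and the minima on both sides were optimised at B3LYP-D3(BJ)/def2-SVP, and every other level here is a single point on those structures. How high does the barrier come out at each level, what reaction energy goes with it, and how far does each barrier lie from that of the level of the optimisation? The level is B3LYP-D3(BJ)/def2-SVP in the gas phase and the energies are given in electronic energy, unless something else is named; a barrier is counted from the reactant at its lowest located minimum. For the level of the optimisation, the calculation gives a barrier in electronic energy above the reactant at its lowest located minimum at B3LYP-D3(BJ)/def2-SVP in the gas phase that comes to 27.6 kcal/mol. Across the whole reaction it finds a -12.3 kcal/mol reaction energy in electronic energy between the separate, relaxed molecules of the two sides at B3LYP-D3(BJ)/def2-SVP in the gas phase. The single points begin with the basis sets, taken one after another. The first of them has a barrier in electronic energy above the reactant at its lowest located minimum at B3LYP-D3(BJ)/6-31G(d)//B3LYP-D3(BJ)/def2-SVP in the gas phase that comes to 27.3 kcal/mol. Between the two sides, this single point has a -11.4 kcal/mol reaction energy in electronic energy between the separate, relaxed molecules of the two sides at B3LYP-D3(BJ)/6-31G(d)//B3LYP-D3(BJ)/def2-SVP in the gas phase. In electronic energy in the gas phase, the change from B3LYP-D3(BJ)/def2-SVP to B3LYP-D3(BJ)/6-31G(d)//B3LYP-D3(BJ)/def2-SVP moves the barrier, counted from the reactant at its lowest located minimum, by 0.3 kcal/mol, which counts as about the same. The next single point has a barrier in electronic energy above the reactant at its lowest located minimum at B3LYP-D3(BJ)/def2-TZVP//B3LYP-D3(BJ)/def2-SVP in the gas phase that comes to 26.3 kcal/mol. Between the two sides it has a -14.4 kcal/mol reaction energy in electronic energy between the separate, relaxed molecules of the two sides at B3LYP-D3(BJ)/def2-TZVP//B3LYP-D3(BJ)/def2-SVP in the gas phase. In electronic energy in the gas phase, the change from B3LYP-D3(BJ)/def2-SVP to B3LYP-D3(BJ)/def2-TZVP//B3LYP-D3(BJ)/def2-SVP lowers the barrier, counted from the reactant at its lowest located minimum, by 1.3 kcal/mol. The last single point has a barrier in electronic energy above the reactant at its lowest located minimum at ωB97M-V/def2-TZVP//B3LYP-D3(BJ)/def2-SVP in the gas phase that comes to 32.9 kcal/mol. Between the two sides it has a -13.0 kcal/mol reaction energy in electronic energy between the separate, relaxed molecules of the two sides at ωB97M-V/def2-TZVP//B3LYP-D3(BJ)/def2-SVP in the gas phase. In electronic energy in the gas phase, the change from B3LYP-D3(BJ)/def2-SVP to ωB97M-V/def2-TZVP//B3LYP-D3(BJ)/def2-SVP raises the barrier, counted from the reactant at its lowest located minimum, by 5.3 kcal/mol.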